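The forecaster could see two drawn structures, the two bonds that change, and the method and medium to be used; it could see no energy, no optimised length and no charge. The reactant `C=C[N@H+:8]([O-:7])[CH2:2]C` carries a formal positive charge on N8 and a formal negative charge on O7, and these two atoms are directly bonded. N8 also bears a hydrogen, a vinyl group and the ethyl group whose methylene carbon is C2. In the product `C=C[NH:8][O:7][CH2:2]C` both formal charges are gone, N8 keeps its hydrogen and its vinyl group, and the ethyl group sits on oxygen. Between the two drawings C2-N8 breaks and C2-O7 forms, while N8 and O7 stay joined, so the ethyl carbon moves from one atom to its direct neighbour.

From this the forecaster reasoned that C2 would have to bridge N8 and O7 at the transition state, partly bonded to both. It expected such an arrangement to be demanding for the migrating carbon. The forecaster thought that the vinyl group on N8 could interact with the lone pair returning to nitrogen, and it expected this to bring the barrier down somewhat. It also expected the loss of the two formal charges to make the step release energy. For the geometry the forecaster argued that the bridging arrangement should stretch both partial bonds to much the same length, and it guessed that the contact to oxygen would be slightly the longer of the two. A step that releases energy might have been given an early transition state, but the forecaster judged that the bridge would keep both bonds in mid-change, so that the saddle point should be central.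

The geometry of the optimised structures comes first. In the reactant minimum the bond that is to be given up appears as C2-N8 measuring 1.52 Å at the reactant end of the path. The saddle point shows C2-N8 measuring 1.86 Å at the transition state. On this bond, the forecast of 2.00 Å for C2-N8 came out 0.14 Å too long, which counts as a hit. The new contact to oxygen appears there as C2-O7 measuring 1.91 Å. The forecast of 2.05 Å for C2-O7 came out 0.14 Å too long, which counts as a hit. Once the migration is complete, the calculation has C2-O7 measuring 1.43 Å at the product end of the path.

How the electrons are shared at the saddle point is a separate question, and it needs a convention: charges are IAO charges and bond orders are Wiberg bond orders in the IAO basis, at B3LYP-D3(BJ)/def2-SVP. The analysis assigns a bond order of 0.44 for C2-N8 at the transition state and a bond order of 0.37 for C2-O7. Set against the end points of each bond, C2-N8 has covered 52% of the way to its product bond order, and C2-O7 has covered 34% of the way to its product bond order. The two bonds can also be described by one figure: on average the two forming and breaking bonds stand at 43% of their change in bond order. As for the position of the saddle point along the path, the blind forecast that the transition state would be central holds: this is a central transition state. The same analysis yields a synchronicity of 0.78 at the transition state, and the path has a single stage.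

The charges on the three reacting atoms can be followed from the reactant to the saddle point. For nitrogen the analysis has 0.17 e on N8 at the reactant end of the path and -0.06 e on N8 at the transition state. The migrating carbon carries -0.14 e on C2 at the reactant end of the path and 0.01 e on C2 at the transition state. Oxygen holds -0.68 e on O7 at the reactant end of the path and -0.57 e on O7 at the transition state.

The energies remain, and here too a convention is set once: energies are given in electronic energy at ωB97M-V/def2-TZVP//B3LYP-D3(BJ)/def2-SVP in the gas phase, unless something else is named, and a barrier is counted from the minimum at the reactant end of the path. Between the two minima the calculation finds a reaction energy in electronic energy between the minima at the two ends of the path at ωB97M-V/def2-TZVP//B3LYP-D3(BJ)/def2-SVP in the gas phase that comes to -15.7 kcal/mol. For the climb to the saddle point, the method used for the geometries itself yields a barrier in electronic energy above the minimum at the reactant end of the path at B3LYP-D3(BJ)/def2-SVP in the gas phase that comes to 54.1 kcal/mol. A second functional on the same geometries leads to a barrier in electronic energy above the minimum at the reactant end of the path at M06-2X/def2-TZVP//B3LYP-D3(BJ)/def2-SVP in the gas phase that comes to 59.7 kcal/mol. The reference method of this account arrives at a barrier in electronic energy above the minimum at the reactant end of the path at ωB97M-V/def2-TZVP//B3LYP-D3(BJ)/def2-SVP in the gas phase that comes to 57.7 kcal/mol. On the height of this climb, the blind forecast of 38.0 kcal/mol for the barrier in electronic energy above the minimum at the reactant end of the path at ωB97M-V/def2-TZVP//B3LYP-D3(BJ)/def2-SVP in the gas phase came out 19.7 kcal/mol too low.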